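How does the step `F[C:6]F.COC[C:9](C(=O)OC)=[CH2:4]>>COC[C@@:9]1(C(=O)OC)[C:6](F)(F)[CH2:4]1` run, from the bonds that change to its barrier and its end point?

C6 carries two fluorine atoms and nothing else. C9 carries a methoxymethyl group and an ester group, and C4 is a methylene end with neither of them. Partner A is `F[C:6]F`, which bears C6, and partner B is `[CH2:4]=[C:9](COC)C(=O)OC`, which bears C4 and C9. The step drawn here, read from left to right, is an addition of a singlet carbene to an alkene (cyclopropanation).

C6 is the atom common to both new bonds: C6-C4 forms, C6-C9 forms, and C4-C9 drops to a single bond. The product holds a three-membered ring, with the two fluorine atoms on one ring carbon and the two groups on another.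

Which partner gives electrons to the other? The gap from the HOMO of partner B to the LUMO of partner A at B3LYP-D3(BJ)/def2-SVP, 4.8 eV, is smaller than the gap from the HOMO of partner A to the LUMO of partner B at B3LYP-D3(BJ)/def2-SVP, 6.9 eV. Charges are IAO charges and bond orders are Wiberg bond orders in the IAO basis, at B3LYP-D3(BJ)/def2-SVP. In the calculation, partner B has given up 0.07 e of charge at the transition state, and partner A has taken up 0.07 e of charge at the transition state.

How long are the two new bonds at the saddle point, and how long at the end of the path? The optimised structure has C6-C4 at 2.06 Å and C6-C9 at 2.62 Å at the transition state. The finished ring has C6-C4 measuring 1.47 Å at the product end of the path and C6-C9 measuring 1.51 Å.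

How far has each bond come in its order? The saddle point shows C6-C4 with a bond order of 0.39 at the transition state, C6-C9 with a bond order of 0.26 and C4-C9 with a bond order of 1.51. C6-C4 stands at 38% of its change in bond order, and C6-C9 stands at 27% of its change in bond order.

Where between reactant and product does the saddle point lie? The two forming bonds have made 32% of their change in bond order on average, and this is an early transition state. How many stages does the path have? Along the path the bonds change in one stage, with a synchronicity of 0.84 at the transition state.

How high is the climb, and where does the step end? Here the level is ωB97M-V/def2-TZVP//B3LYP-D3(BJ)/def2-SVP in the gas phase, energies are told in electronic energy with zero-point energy and a barrier is measured from the separated molecules, save where something else is named. The calculation finds for this step a barrier that comes to 8.7 kcal/mol above the separated molecules, in electronic energy with zero-point energy at ωB97M-V/def2-TZVP//B3LYP-D3(BJ)/def2-SVP in the gas phase. Computed, the step ends with a reaction energy of -44.7 kcal/mol between the separate, relaxed molecules of the two sides, in electronic energy with zero-point energy at ωB97M-V/def2-TZVP//B3LYP-D3(BJ)/def2-SVP in the gas phase.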